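`C[N:5]=[N+:4]=[N-:6].COC(=O)[C:2](OC(C)=O)=[CH2:8]`

What has to be made and broken between N5, N6, C2 and C8? Here is the step as drawn: `C[N:5]=[N+:4]=[N-:6].COC(=O)[C:2](OC(C)=O)=[CH2:8]>>COC(=O)[C@:2]1(OC(C)=O)[N:5](C)[N:4]=[N:6][CH2:8]1`.

The step drawn here, read from left to right, is a 1,3-dipolar cycloaddition of an azide to an alkene.

You need two new bonds: N5-C2 forms and N6-C8 forms. Is any bond lost outright? No pair of atoms bonded on the left comes apart on the right. C2-C8 drops to a single bond, and N5-N4 drops to a single bond.

What are the molecules? On the left you have methyl azide, `C[N:5]=[N+:4]=[N-:6]`, a chain of three nitrogens with a methyl group on N5, a formal plus charge on N4 and a formal minus charge on N6. Its partner is the alkene `[CH2:8]=[C:2](OC(C)=O)C(=O)OC`. Its C8 is a methylene end, and its C2 bears two groups: a methyl ester group, attached through the carbonyl carbon, and an acetoxy group, attached through oxygen.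

And on the right? You have one molecule, `COC(=O)[C@@:2]1(OC(C)=O)[CH2:8][N:6]=[N:4][N:5]1C`, with a ring of five atoms: C2, N5, N4, N6 and C8. It carries no formal charges. N5 keeps its methyl group, and C2 keeps both the ester group and the acetoxy group.

All energies are electronic energies in the gas phase; both levels are run on one set of geometries, from B3LYP-D3(BJ)/def2-SVP; reaction energies are differences between the separate, relaxed molecules of the two sides.

From B3LYP/def2-SVP to B3LYP-D3(BJ)/def2-SVP this step's reaction energy goes from -24.0 kcal/mol to -31.4 kcal/mol: a shift of -7.4 kcal/mol.

In this class, with 636 steps counted, the shift has its median at -7.5 kcal/mol; -9.2 kcal/mol to -6.0 kcal/mol holds eight of ten; among those counted, this step lies inside that span.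

On a further step of the class, the reaction energy at B3LYP-D3(BJ)/def2-SVP is estimated as the one at B3LYP/def2-SVP less 7.5 kcal/mol; the margin is 1.7 kcal/mol, as far as that span reaches from the median; such a margin covers the move from one level to the other and says nothing of the error left at the second.

This step by the rule: -24.0 kcal/mol less 7.5 kcal/mol comes to -31.5 kcal/mol, where B3LYP-D3(BJ)/def2-SVP gives -31.4 kcal/mol; the difference, 0.1 kcal/mol, is inside the margin.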